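A: The forecaster thought of the ring before anything else. The drawing is `COC(=O)[C:9]1=[C:2](C)[CH2:6][S@@:3](=O)[O:5][CH2:4]1>>COC(=O)[C:9]([C:2](C)=[CH2:6])=[CH2:4].O=[S:3]=[O:5]`.

A: As drawn, from left to right, this step is a retro-hetero-Diels-Alder loss of sulfur dioxide from a sultine to a diene.

B: What is in that ring?

A: The ring on the left has six atoms: C9, C2, C6, S3, O5 and C4. C9 bears the ester group, C2 bears the methyl group, and the ring double bond joins these two carbons. S3 also carries a doubly bonded oxygen outside the ring.

B: And what must change on the way to the right side?

A: Two bonds break, C6-S3 and C4-O5. C2-C9 drops to a single bond. C6-C2 rises to a double bond, and so does C9-C4. O5-S3 rises to a double bond too, and sulfur dioxide leaves. The diene that remains has C4 and C6 as its methylene ends.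

B: Which of the two breaking bonds did the forecaster look at hardest, and what did it make of them?

A: The forecaster judged the carbon-sulfur bond to be longer and weaker than the carbon-oxygen bond. It reasoned that sulfur should cope better with the reorganisation of bonding. The forecaster concluded that C6-S3 should be stretched further at the transition state than C4-O5.

B: What height did it reason toward?

A: The forecaster argued that a ring of this kind should lose sulfur dioxide on mild warming, so the barrier should lie below that of an all-carbon ring.

B: And where on the path would the saddle point sit?

A: The forecaster reasoned that the loss of sulfur dioxide should be close to thermoneutral. It concluded that the transition state should sit midway between reactant and products.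

B: Now the calculation. Take the carbon-sulfur bond.

A: The optimised reactant has a C6-S3 distance of 1.88 Å at the reactant end of the path. The transition state has a C6-S3 distance of 2.33 Å at the transition state; the forecast of 2.45 Å for C6-S3 turned out 0.12 Å too long, which counts as a hit.

B: The carbon-oxygen bond?

A: That one starts from a C4-O5 distance of 1.45 Å at the reactant end of the path. The saddle point has a C4-O5 distance of 1.96 Å at the transition state. The forecast of 2.10 Å for C4-O5 turned out 0.14 Å too long, which counts as a hit. But C4-O5 has lengthened slightly more than C6-S3, so by that measure the guess that C6-S3 would be stretched further does not hold.

B: What motion carries the molecule over the saddle point?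

A: The calculation finds a single imaginary frequency of 347i cm-1, and C4-O5 makes up 75% of the stretching of the two breaking bonds in the imaginary mode.

B: How far have the bonds come at that point?

A: The charges are IAO charges and the bond orders are of Wiberg's kind, in the IAO basis, at B3LYP-D3(BJ)/def2-SVP. The two breaking bonds stand as C6-S3 with a bond order of 0.37 at the transition state and C4-O5 with a bond order of 0.40. Around the carbon skeleton the structure has C6-C2 with a bond order of 1.40, C9-C4 with a bond order of 1.40 and C2-C9 with a bond order of 1.31. On the departing fragment there is O5-S3 with a bond order of 1.11. For O5 the path runs from a charge of -0.57 e on O5 at the reactant end of the path to a charge of -0.68 e on O5 at the transition state.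

B: And the progress of the pair?

A: The two breaking bonds have made 57% of their change in bond order on average. C6-S3 and C4-O5 are about equally far along at the transition state. The blind forecast that the transition state would be central holds: the transition state is central. Along the path the bonds change in one stage.

B: That leaves the energies. What is the convention?

A: Unless the sentence names something else, read every energy as electronic energy at ωB97M-V/def2-TZVP on geometries from B3LYP-D3(BJ)/def2-SVP in the gas phase and every barrier as measured from the minimum at the reactant end of the path. The step as a whole comes to a 5.2 kcal/mol reaction energy at ωB97M-V/def2-TZVP//B3LYP-D3(BJ)/def2-SVP in the gas phase, in electronic energy, between the minima at the two ends of the path.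

B: Does a continuum medium move the barrier?

A: Going from the gas phase to the SMD (solvation model based on density) continuum model of acetonitrile at B3LYP-D3(BJ)/def2-SVP, in electronic energy, raises the barrier, counted from the reactant at its lowest located minimum, by 1.2 kcal/mol. Going from the gas phase to the SMD (solvation model based on density) continuum model of toluene at B3LYP-D3(BJ)/def2-SVP, in electronic energy, moves the barrier, counted from the reactant at its lowest located minimum, by 0.6 kcal/mol: the two values count as about the same.

B: And the height itself, method by method?

A: One set of structures, the saddle point and the minima on both sides as optimised at B3LYP-D3(BJ)/def2-SVP, gives a barrier in electronic energy above the minimum at the reactant end of the path in the gas phase of 17.4 kcal/mol at B3LYP-D3(BJ)/def2-SVP, 17.8 kcal/mol at B3LYP/6-31G(d), 13.4 kcal/mol at B3LYP-D3(BJ)/def2-TZVP, 22.4 kcal/mol at ωB97X-D/6-311+G(d,p) and 20.9 kcal/mol at ωB97M-V/def2-TZVP. The blind forecast of 23.0 kcal/mol for the barrier in electronic energy above the minimum at the reactant end of the path at ωB97M-V/def2-TZVP//B3LYP-D3(BJ)/def2-SVP in the gas phase turned out 2.1 kcal/mol too high.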